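`[CH2:5]=[CH:8][CH:6]=[CH2:7].Fc1ccc(C[CH:9]=[O:1])cc1`

The question is what one methyl group on C5 does to the barrier and to the transition state when a diene closes a ring with an aldehyde. The aldehyde `Fc1ccc(C[CH:9]=[O:1])cc1` has its carbonyl carbon C9 double-bonded to O1 and joined to a methylene group that leads to the fluorinated benzene ring. The parent diene `[CH2:5]=[CH:8][CH:6]=[CH2:7]` has bare methylene ends at C5 and C7, while the diene `C/[CH:5]=[CH:8]/[CH:6]=[CH2:7]` carries the methyl group on C5 and keeps a methylene end at C7. The hydrogen member runs as `[CH2:5]=[CH:8][CH:6]=[CH2:7].Fc1ccc(C[CH:9]=[O:1])cc1>>Fc1ccc(C[C@H:9]2[CH2:5][CH:8]=[CH:6][CH2:7][O:1]2)cc1`, and the methyl member as `C/[CH:5]=[CH:8]/[CH:6]=[CH2:7].Fc1ccc(C[CH:9]=[O:1])cc1>>C[C@@H:5]1[CH:8]=[CH:6][CH2:7][O:1][C@H:9]1Cc1ccc(F)cc1`. In each product C5-C9 and C7-O1 are new bonds, so a ring of six atoms closes; C9-O1, C5-C8 and C6-C7 drop to single bonds and C8-C6 rises to a double bond. The methyl group sits directly on an atom that gains a bond, and both members are taken on their exo path.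

From the structures, a methyl group on a diene end should raise the diene's filled orbital and should help the reaction with the carbonyl partner. The forecaster reasoned that the methyl on C5 and the substituent on C9 would have to pass each other as C5-C9 closes. The forecaster concluded that this passing would outweigh the orbital help, and that the hydrogen member would have the lower barrier. The forecaster expected the two effects to cancel in part and named a size for the gap.

The level is ωB97M-V/def2-TZVP//B3LYP-D3(BJ)/def2-SVP in the gas phase, the energies are given in electronic energy and a barrier is counted from the separated molecules, unless something else is named. On the order of the two members, the blind forecast that the hydrogen member would have the lower barrier holds: the barrier in electronic energy above the separated molecules at ωB97M-V/def2-TZVP//B3LYP-D3(BJ)/def2-SVP in the gas phase for the hydrogen member, 25.0 kcal/mol, is lower than that for the methyl member, 26.2 kcal/mol. The blind forecast of 1.5 kcal/mol for the gap by which the hydrogen member would lie below the other, both barriers taken in electronic energy above the separated molecules at ωB97M-V/def2-TZVP//B3LYP-D3(BJ)/def2-SVP in the gas phase, came out 0.3 kcal/mol too large, which counts as a hit. Stated as one difference, the barrier in electronic energy above the separated molecules at ωB97M-V/def2-TZVP//B3LYP-D3(BJ)/def2-SVP in the gas phase of the methyl member lies 1.2 kcal/mol above that of the hydrogen member.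

The place to look next is the atom that bears the group, C5, at each transition state. Bond orders are Wiberg bond orders in the IAO basis and charges are IAO charges, at B3LYP-D3(BJ)/def2-SVP. On that atom, the charge on C5 at the transition state of the hydrogen member, -0.30 e, is more negative than that at the transition state of the methyl member, -0.14 e. Beyond C5, the two members are about the same in the share of its change in bond order that C5-C9 has made, the share of its change in bond order that C7-O1 has made, the charge on C7, the charge on C9 and the charge on O1, all at the transition state. As for the place on the path, the transition state is central in both members. Where the step ends, the reaction energy in electronic energy between the separate, relaxed molecules of the two sides at ωB97M-V/def2-TZVP//B3LYP-D3(BJ)/def2-SVP in the gas phase for the methyl member, -26.9 kcal/mol, is higher than that for the hydrogen member, -28.2 kcal/mol.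

A second pair of barriers comes from the method used for the geometries. The hydrogen member has a barrier of 18.7 kcal/mol in electronic energy above the separated molecules at B3LYP-D3(BJ)/def2-SVP in the gas phase for the hydrogen member. The methyl member has a barrier of 19.7 kcal/mol in electronic energy above the separated molecules at B3LYP-D3(BJ)/def2-SVP in the gas phase for the methyl member.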